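`C=C[C:6]#[N+:8][O-:7].O=C[C:1](Cl)=[CH2:5]`

Two bonds have to be made: C6-C5 forms, and O7-C1 forms. No bond is broken outright. The partners are `C=C[C:6]#[N+:8][O-:7]` and `O=C[C:1](Cl)=[CH2:5]`, and the product is `C=C[C:6]1=[N:8][O:7][C@@:1](Cl)(C=O)[CH2:5]1`. In the nitrile oxide, C6 carries a vinyl group and is drawn with a triple bond to N8, which bears the formal positive charge; O7, at the end of the unit, bears the formal negative charge. In the alkene, C1 carries a chlorine atom and a formyl group, while C5 is an unsubstituted methylene end. In the drawn product C6-N8 drops to a double bond, C5-C1 drops to a single bond, and both formal charges are gone. The atoms C6, N8, O7, C1 and C5 now lie in one ring, with the vinyl group still on C6 and both substituents still on C1, which has become a stereocentre. At the transition state the reacting atoms form a ring of five atoms, with the formyl group s-cis to the reacting C5-C1 double bond.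

Three things are open. How high is the barrier? Where along the path does the transition state lie? And do the carbon-carbon bond and the carbon-oxygen bond close at the same pace, or one after the other?

Two conventions are needed for the answers. For the energies, what follows is electronic energy at B3LYP-D3(BJ)/def2-SVP in the gas phase wherever nothing else is named, with each barrier counted from the complex of the two partners. For the electronic description, the charges are IAO charges and the bond orders are of Wiberg's kind, in the IAO basis.

The walk along the path starts near the reactant end, where the quantities to look at are the two distances across the gap between the partners. In the calculation, 4% into the stretch of the path in which the bonds change, the electronic energy at B3LYP-D3(BJ)/def2-SVP in the gas phase stands at 8.1 kcal/mol above the complex of the two partners; C6-C5 is 2.48 Å long (bond order 0.09), O7-C1 is 2.67 Å long (0.04).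

The next thing to look for is the top of the profile. According to the computed path, the transition state comes at 26% of the stretch of the path in which the bonds change. The optimised saddle point corresponds to a barrier of 12.2 kcal/mol in electronic energy above the complex of the two partners at B3LYP-D3(BJ)/def2-SVP in the gas phase. A single-point energy on the same geometry yields a barrier of 16.0 kcal/mol in electronic energy above the complex of the two partners at ωB97M-V/def2-TZVP//B3LYP-D3(BJ)/def2-SVP in the gas phase.

Which of the two contacts is the closer to a bond at that point? Here at the transition state, O7-C1 is less advanced than C6-C5.

Beyond the saddle point the question of sequence can be taken over the whole stretch, by following each bond order to the middle of its own change. On that measure C6-C5 is half changed at 35% of the stretch of the path in which the bonds change, whereas O7-C1 is half changed at 67% of that stretch. As for the sequence, along the path C6-C5 changes before O7-C1.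

What remains is the product end, where the ring is to be inspected once again through the same two distances and their bond orders. There, 97% into the stretch of the path in which the bonds change, the electronic energy at B3LYP-D3(BJ)/def2-SVP in the gas phase stands at 30.2 kcal/mol below the complex of the two partners; C6-C5 is 1.51 Å long (bond order 0.98), O7-C1 is 1.56 Å long (0.85).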